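`C[C:4](=O)[O:3]/[CH:5]=[N:1]/c1ccco1`

Take the two bonds to be made and broken, N1-C4 and O3-C4, and read them off the drawing: `C[C:4](=O)[O:3]/[CH:5]=[N:1]/c1ccco1>>C[C:4](=O)[N:1](c1ccco1)[CH:5]=[O:3]`. The step drawn here, read from left to right, is a Mumm rearrangement.

What stands on the left? A single molecule. Its acetyl group has C4 as the carbonyl carbon, with a methyl group and a carbonyl oxygen on it, and C4 is joined by a single bond to O3. O3 is joined in turn to C5, a carbon with one hydrogen, and C5 carries a double bond to N1. N1 bears a furan ring, attached at the ring carbon next to the ring oxygen.

And on the right? Again a single molecule, made of the same atoms, and this one is an imide. Which bond is new? N1-C4 forms, and that puts the acetyl group on the nitrogen. Which bond is gone? O3-C4 breaks, and O3 is left bonded to C5 alone. What happens between C5 and its two other heavy neighbours? C5-O3 rises to a double bond, and C5-N1 drops to a single bond. C5 is now the carbon of a formyl group, and N1 holds three carbons: C4, C5 and the furan ring carbon.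

In this class one molecule becomes another; energies, geometries and harmonic frequencies alike come from B3LYP-D3(BJ)/def2-SVP, gas phase; both reaction energies are differences between the reactant and the product, each at its lowest located minimum, product side less reactant side; each species counts as an ideal gas at 1 atm, 298.15 K. The electronic reaction energy of this step, -11.6 kcal/mol, becomes -10.2 kcal/mol in free energy: the correction amounts to +1.4 kcal/mol. The number of molecules stays the same, so translation and nearly all rotation carry over: the entropy term alone comes to +1.0 kcal/mol; the rest of the correction, +0.4 kcal/mol, is zero-point energy and thermal enthalpy. Taking every class together, over 14,077 computed steps in which one molecule becomes another, none larger than 26 non-hydrogen atoms, the correction has a median of 0.0 kcal/mol, and four in five lie between -1.7 kcal/mol and +2.8 kcal/mol; without a class to go by, the estimate is the electronic reaction energy itself, give or take 2.8 kcal/mol. Counting this class alone, 147 steps give a median correction of +1.7 kcal/mol, four in five between +1.0 kcal/mol and +2.3 kcal/mol; the step told here stands inside that range. For a further step of the class: add 1.7 kcal/mol to its electronic reaction energy to obtain the one in free energy; margin 0.7 kcal/mol, that range's farthest reach from its median; it is the correction's spread that the margin measures: how accurate the reaction energy is at this level is another matter. On this step the coarser rule adds nothing: -11.6 kcal/mol against -10.2 kcal/mol computed, 1.4 kcal/mol apart, inside the coarser rule's margin of 2.8 kcal/mol. By the class's median, -11.6 kcal/mol plus 1.7 kcal/mol, the estimate for this step is -9.9 kcal/mol: a gap of 0.3 kcal/mol to the computed -10.2 kcal/mol, inside the class's margin of 0.7 kcal/mol; of the two the class's rule lands nearer.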